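Methyl member: `C[C:7]#[N+:5][S-:8].CC[C:4](C1CC1)=[O:3]>>CC[C@@:4]1(C2CC2)[S:8][N:5]=[C:7](C)[O:3]1`

Hydrogen member: `[CH:7]#[N+:5][S-:8].CC[C:4](C1CC1)=[O:3]>>CC[C@:4]1(C2CC2)[S:8][N:5]=[CH:7][O:3]1`

Taken from left to right as drawn, the one reaction is a 1,3-dipolar cycloaddition of a nitrile sulfide to a carbonyl group and so is the other.

Same in both the methyl member and the hydrogen member: the carbonyl partner, where C4 is double-bonded to O3 and carries an ethyl group and a cyclopropyl ring. Beside it on the left-hand side stands a nitrile sulfide, the chain C7, N5, S8, with a triple bond between C7 and N5, a formal plus charge on N5 and a formal minus charge on S8. On the right-hand side, each member has one neutral molecule holding a five-membered ring. Ring atoms in order: C4, S8, N5, C7, O3. Two bonds are new: C7-O3 and S8-C4. No connection between atoms is gone as drawn. O3-C4 drops to a single bond. C7-N5 is drawn triple on the left-hand side and double on the right-hand side. The one group that differs sits on C7: a methyl group in the methyl member, a hydrogen atom in the hydrogen member. So it stands directly on an atom whose bonds change: on the left-hand side on the carbon end of the nitrile sulfide, on the right-hand side on the ring carbon between O3 and N5.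

A difference of 1.0 kcal/mol or less is too close to call; above that, the lower reaction energy is the more negative or less positive one; only the medium changes; the reaction energies stay electronic and at B3LYP-D3(BJ)/def2-SVP; for both members the reaction energy is taken between the separate, relaxed molecules of the two sides, right-hand side less left-hand side; in the solvent model no structure is relaxed again: reactants and products stand as optimised in the gas phase.

In the gas phase the methyl member shows a reaction energy of -29.2 kcal/mol, the hydrogen member one of -30.9 kcal/mol: the hydrogen member is lower in reaction energy by 1.7 kcal/mol.

Taken in a conductor-like polarizable continuum model of acetonitrile, the reaction energy is -22.8 kcal/mol in the methyl member's case and -26.1 kcal/mol in the hydrogen member's; the two differ by 3.3 kcal/mol, with the hydrogen member the lower.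

On paper, the hydrogen member's reaction forwards and the methyl member's backwards add up to an exchange, whose energy is the hydrogen member's reaction energy less the methyl member's.

From the gas phase to the conductor-like model of acetonitrile, +6.4 kcal/mol is the shift of the methyl member's reaction energy and +4.8 kcal/mol that of the hydrogen member's; the difference between the two changes by 1.6 kcal/mol, from -1.7 kcal/mol to -3.3 kcal/mol.

For this class the count runs over 38 pairs, which draw on 36 reactions: this change of medium shifts a reaction energy by 4.8 kcal/mol and the difference within a pair by 1.6 kcal/mol, median sizes; in eight pairs out of ten the difference changes by at most 2.8 kcal/mol; for the 31 pairs that can be ranked in the gas phase, the ranking in the conductor-like model of acetonitrile is the same in 29, reversed in 1 and too close to call in 1; that count includes this pair.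

For one more pair from the class, take the difference as it stands in the gas phase and use that value in the conductor-like model of acetonitrile: eight pairs out of ten stay within 2.8 kcal/mol; of the 31 ranked pairs the ranking survives in 29; single reaction energies are shifted at least twice as much, 4.8 kcal/mol against 1.6 kcal/mol in the median; the counts compare one setting with the other and give no verdict on the continuum model.

The rule, applied to this pair, misses by 1.6 kcal/mol, within the 2.8 kcal/mol allowed; and the hydrogen member keeps the lower reaction energy from the gas phase to the conductor-like model of acetonitrile.

How often such an estimate holds was counted on some computed cases of the class; for further cases it may hold less often.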